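One look at the drawing: `CC[C:9]#[N+:8][CH2-:6].CCC[C:2](C)=[CH2:4]>>CCC[C@@:2]1(C)[C:9](CC)=[N:8][CH2:6][CH2:4]1`. The forecaster thought straight away of a very reactive dipole meeting an unactivated alkene. As drawn, from left to right, this step is a 1,3-dipolar cycloaddition of a nitrile ylide to an alkene. Partner A is `[CH2-:6][N+:8]#[C:9]CC`, which bears C6, N8 and C9, and partner B is `[CH2:4]=[C:2](C)CCC`, which bears C2 and C4.

I read the atoms before anything else. C6 is the end carbon with the formal negative charge. N8 carries the formal positive charge. C9 is the carbon triple-bonded to N8, and it bears an ethyl group. On the other side, C4 is the terminal methylene end of the alkene. C2 is its other carbon, and it bears a methyl group and a propyl chain. Two bonds form: C9-C2 and C6-C4. C2-C4 drops to a single bond. The product is a five-membered ring with a carbon-nitrogen double bond in it. I commit to that frame and go on.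

How high should the barrier be? The forecaster reasoned that charge separation should hold the dipole high in energy, and that the intrinsic barrier should be low. It argued that the tightening of two flexible partners into a cyclic arrangement should add to the free energy.

How close should the two new bonds be at the transition state? The forecaster reasoned that C2 would become a fully substituted center carrying a methyl group and a propyl chain. It expected bond formation at that center to lag. It expected the C9-C2 distance to be clearly longer than the C6-C4 distance. It reasoned that the unsubstituted methylene end C4 should be the easier one for C6 to reach.

What look should the transition state have? The forecaster judged the step strongly exergonic, since two pi bonds and a charge-separated dipole would give two sigma bonds and a neutral imine ring. It concluded that the transition state should be early. It pictured an alkene hardly pyramidalized and a dipole just beginning to bend at N8.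

I open the calculation now, and the geometry comes first. In the optimised saddle point I find a C9-C2 distance of 2.42 Å at the transition state. The forecast of 2.55 Å for C9-C2 turned out 0.13 Å too long, which counts as a hit. I take the other new bond next. That same structure has a C6-C4 distance of 2.50 Å. The forecast of 2.22 Å for C6-C4 turned out 0.28 Å too short. I set the two side by side. C9-C2 at the transition state, 2.42 Å, is shorter than C6-C4, 2.50 Å. The forecast that C9-C2 would be clearly longer than C6-C4 does not hold. For scale I check the ring, with a C9-C2 distance of 1.54 Å at the product end of the path and a C6-C4 distance of 1.54 Å.

Now I ask how far the bonds have come. The charges are IAO charges and the bond orders are of Wiberg's kind, in the IAO basis, at B3LYP-D3(BJ)/def2-SVP. The computed structure carries C9-C2 with a bond order of 0.22 at the transition state and C6-C4 with a bond order of 0.24. On average the two forming bonds stand at 24% of their change in bond order. The blind forecast that the transition state would be early holds: this is an early transition state. What about the balance between the two? At the transition state, C6-C4 and C9-C2 are about equally far along, with a synchronicity of 0.98 at the transition state. The path has a single stage. The partners' own bonds show C2-C4 with a bond order of 1.66 at the transition state and C6-N8 with a bond order of 1.44.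

Which way has charge moved by then? Partner A has given up 0.10 e of charge at the transition state, and partner B has taken up 0.10 e of charge at the transition state. I compare the frontier orbitals next. The gap from the HOMO of partner B to the LUMO of partner A at B3LYP-D3(BJ)/def2-SVP, 6.6 eV, is larger than the gap from the HOMO of partner A to the LUMO of partner B at B3LYP-D3(BJ)/def2-SVP, 5.8 eV.

Only now do I need energies. Energies are given in free energy (low modes after Grimme, 1 atm) at ωB97M-V/def2-TZVP//B3LYP-D3(BJ)/def2-SVP in the gas phase and a barrier is counted from the complex of the two partners, unless something else is named. The whole step comes with a reaction energy of -64.1 kcal/mol between the minima at the two ends of the path, in free energy (low modes after Grimme, 1 atm) at ωB97M-V/def2-TZVP//B3LYP-D3(BJ)/def2-SVP in the gas phase. I take the climb apart next. The 10.9 kcal/mol of electronic energy to distort partner A, the 5.9 kcal/mol of electronic energy to distort partner B and the electronic interaction energy of -11.1 kcal/mol between them add up to the barrier of 5.7 kcal/mol in electronic energy above the separated molecules at B3LYP-D3(BJ)/def2-SVP in the gas phase. The electronic distortion energy of partner A at B3LYP-D3(BJ)/def2-SVP in the gas phase, 10.9 kcal/mol, is larger than that of partner B, 5.9 kcal/mol. That leaves the one figure I have been waiting for. In the calculation, the step has a barrier of 14.3 kcal/mol above the complex of the two partners, in free energy (low modes after Grimme, 1 atm) at ωB97M-V/def2-TZVP//B3LYP-D3(BJ)/def2-SVP in the gas phase. The blind forecast of 16.0 kcal/mol for the barrier in free energy (low modes after Grimme, 1 atm) above the complex of the two partners at ωB97M-V/def2-TZVP//B3LYP-D3(BJ)/def2-SVP in the gas phase turned out 1.7 kcal/mol too high, which counts as a hit.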